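Before any number, what do the drawings themselves settle? One molecule is the sulfonyl azide `O=S(=O)(c1ccccc1)[N:1]=[N+:6]=[N-:7]`. N1 carries the phenylsulfonyl group, N6 is the middle nitrogen of the chain, and N7 is the terminal nitrogen, with no group on it. The other molecule is the alkene `N#CC[CH:8]=[CH2:3]`. C3 is a bare methylene end, while C8 carries one hydrogen and the cyanomethyl group. Each molecule offers two ends, and the drawing alone does not say which end meets which.

Two pairings are possible. One is the substituted carbon at terminal nitrogen path, drawn as `O=S(=O)(c1ccccc1)[N:1]=[N+:6]=[N-:7].N#CC[CH:8]=[CH2:3]>>N#CC[C@@H:8]1[N:7]=[N:6][N:1](S(=O)(=O)c2ccccc2)[CH2:3]1`. Here N1-C3 and N7-C8 are the new bonds, and the product is `N#CC[C@H]1CN(S(=O)(=O)c2ccccc2)N=N1`, with the sulfonyl group on the nitrogen bonded to the methylene carbon. The other is the substituted carbon at substituted nitrogen path, drawn as `O=S(=O)(c1ccccc1)[N:1]=[N+:6]=[N-:7].N#CC[CH:8]=[CH2:3]>>N#CC[C@H:8]1[N:1](S(=O)(=O)c2ccccc2)[N:6]=[N:7][CH2:3]1`. Here N1-C8 and N7-C3 are the new bonds, and the product is `N#CC[C@@H:8]1[CH2:3][N:7]=[N:6][N:1]1S(=O)(=O)c1ccccc1`, with the sulfonyl group on the nitrogen bonded to the carbon that carries the cyanomethyl group. Both products hold a ring of five atoms, three nitrogens and two carbons. On both paths C3-C8 drops to a single bond, and N1-N6 drops to a single bond as well. The fork is a matter of pairing: C3 meets N1 on one path and N7 on the other.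

Three things need settling. How long are the new bonds at each saddle point, how high is each barrier, and what, if anything, tells the two transition states apart?

At the transition state of either path the reacting atoms form a ring of five atoms. Take the path that joins C8 to the terminal nitrogen. Its saddle point shows 2.13 Å for N1-C3 and 2.17 Å for N7-C8 at the transition state of the substituted carbon at terminal nitrogen path. A length is one measure, and bond order is the second: the bond orders are of Wiberg's kind, in the IAO basis, at B3LYP-D3(BJ)/def2-SVP. How far have the two new bonds come here? On average the two forming bonds stand at 34% of their change in bond order at the transition state of the substituted carbon at terminal nitrogen path. And how evenly do they move? The optimised structure has a synchronicity of 0.97 at the transition state of the substituted carbon at terminal nitrogen path.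

The same questions go to the path that joins C8 to the substituted nitrogen. Its saddle point shows 2.16 Å for N1-C8 and 2.09 Å for N7-C3 at the transition state of the substituted carbon at substituted nitrogen path. As for progress, on average the two forming bonds stand at 36% of their change in bond order. For the evenness of the two bonds, the calculation has a synchronicity of 0.88 at the transition state of the substituted carbon at substituted nitrogen path.

Now the heights, and a convention has to come with them: barriers are counted from the separated molecules; unless something else is named they are given in electronic energy, in the gas phase, at ωB97M-V/def2-TZVP//B3LYP-D3(BJ)/def2-SVP. How high is each barrier? The barrier in electronic energy above the separated molecules at ωB97M-V/def2-TZVP//B3LYP-D3(BJ)/def2-SVP in the gas phase on the substituted carbon at terminal nitrogen path, 18.3 kcal/mol, and that on the substituted carbon at substituted nitrogen path, 17.6 kcal/mol, are about the same. How wide is the gap between them? The barrier in electronic energy above the separated molecules at ωB97M-V/def2-TZVP//B3LYP-D3(BJ)/def2-SVP in the gas phase of the substituted carbon at substituted nitrogen path and that of the substituted carbon at terminal nitrogen path lie 0.7 kcal/mol apart, which counts as about the same. Can a winner be named? The substituted carbon at substituted nitrogen path and the substituted carbon at terminal nitrogen path lie too close to name a winner.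

What, then, can be said of the transition states themselves? Where do they stand on the way from the starting molecules to the rings? The transition state is early in both paths. Does the share of bond change reached set them apart? The mean share of their change in bond order that the two forming bonds have made at the transition state of the substituted carbon at terminal nitrogen path, 34%, and that at the transition state of the substituted carbon at substituted nitrogen path, 36%, are about the same. Do the two new bonds keep pace equally on both paths? The synchronicity at the transition state of the substituted carbon at terminal nitrogen path, 0.97, is larger than that at the transition state of the substituted carbon at substituted nitrogen path, 0.88. Inside each saddle point, do the two distances match? N1-C3 at the transition state of the substituted carbon at terminal nitrogen path, 2.13 Å, is shorter than N7-C8, 2.17 Å. On the other path, N1-C8 at the transition state of the substituted carbon at substituted nitrogen path, 2.16 Å, is longer than N7-C3, 2.09 Å.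

What do the two rings give as reaction energies? The reaction energy in electronic energy between the separate, relaxed molecules of the two sides at ωB97M-V/def2-TZVP//B3LYP-D3(BJ)/def2-SVP in the gas phase on the substituted carbon at terminal nitrogen path, -31.3 kcal/mol, and that on the substituted carbon at substituted nitrogen path, -30.4 kcal/mol, are about the same. One check remains, a look at the barriers with the method used for the geometries: the barrier in electronic energy above the separated molecules at B3LYP-D3(BJ)/def2-SVP in the gas phase on the substituted carbon at terminal nitrogen path, 11.3 kcal/mol, is higher than that on the substituted carbon at substituted nitrogen path, 9.7 kcal/mol.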